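Which bonds change in `Cc1ccc([C:1](=[O:9])/[CH:8]=[C:2](/C(F)(F)F)[O:3][SiH3:5])cc1>>Cc1ccc(/[C:1]([O:9][SiH3:5])=[CH:8]/[C:2](C(F)(F)F)=[O:3])cc1`, and what barrier does the calculation give for this step?

O9-Si5 has to be made and O3-Si5 has to be broken. As drawn, from left to right, this step is a 1,5-shift of a silyl group between the two oxygens of a silyl enol ether of a 1,3-dicarbonyl compound.

Start with the reactant, `Cc1ccc([C:1](=[O:9])/[CH:8]=[C:2](\[O:3][SiH3:5])C(F)(F)F)cc1`. Its backbone is a chain of three carbons: C1, C8 and C2. C1 is a ketone carbon: it carries O9 by a double bond, and its other substituent is a benzene ring with a methyl group in the para position. C8, the middle carbon, bears one hydrogen and is joined to C1 by a single bond and to C2 by a double bond. C2 carries the trifluoromethyl group and O3. O3 links C2 to Si5, and Si5 bears three hydrogens. O9 is bonded to C1 alone. Across the double bond between C8 and C2, C1 and O3 are drawn cis. The way from O3 to O9 along the backbone runs through C2, C8 and C1, which places the two oxygens at the ends of a stretch of five atoms.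

With the silyl group moved to the other oxygen, the drawn bonds of the backbone must be rewritten. C1-C8 rises to a double bond and C2-O3 rises to a double bond, while O9-C1 drops to a single bond and C8-C2 drops to a single bond. The product is `Cc1ccc(/[C:1](=[CH:8]/[C:2](=[O:3])C(F)(F)F)[O:9][SiH3:5])cc1`. C2 is now the ketone carbon, and C1 now bears the silyl group through O9, with O9 and C2 drawn cis across the new double bond between C1 and C8.

Electronic energies in the gas phase, barriers from the reactant at its lowest located minimum; both levels on geometries from B3LYP-D3(BJ)/def2-SVP. The barrier of this step: 5.8 kcal/mol at B3LYP-D3(BJ)/def2-SVP; 6.3 kcal/mol at ωB97M-V/def2-TZVP; the move, +0.5 kcal/mol. That move has a median of +0.1 kcal/mol in its class (49 steps computed alike) and runs from -0.5 kcal/mol to +0.5 kcal/mol in eight of ten: this step lies at the upper edge of that span. The class's median move, +0.1 kcal/mol, is small: what counts on a next step of this class computed alike is the allowance: the barrier at B3LYP-D3(BJ)/def2-SVP with the median added came within 0.6 kcal/mol of the barrier at ωB97M-V/def2-TZVP in eight of ten or more of these steps. Tried on this step: 5.9 kcal/mol expected, 6.3 kcal/mol found at ωB97M-V/def2-TZVP: off by 0.4 kcal/mol, inside the allowance.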